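Three bonds have to change in `COCCC[C:4](C)([CH3:5])[S@:2](C)=[O:8]>>COCCC[C:4](C)=[CH2:5].C[S:2][OH:8]`: H5-O8 forms, H5-C5 breaks, and C4-S2 breaks. I commit to that list and read the drawing. C4 carries four groups: C5, a second methyl group, S2, and a chain of three methylene units that ends in a methoxy group. S2 carries a methyl group and O8. H5 sits on C5, so C5 is a methyl carbon joined to C4. H5 has to pass from C5 to O8. C5-C4 rises to a double bond, and S2-O8 drops to a single bond. The chain and its methoxy group are drawn alike on both sides. The right side holds two molecules, `[CH2:5]=[C:4](C)CCCOC` and `C[S:2][OH:8]`. S2 leaves with its methyl group and O8, and the former H5 now sits on O8.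

As drawn, from left to right, this step is a sulfoxide syn elimination.

That settles the structures. Now the energies. The saddle point and the minima on both sides were optimised at B3LYP-D3(BJ)/def2-SVP. Every other level I use is a single point on those geometries. What does the climb to that saddle point cost at each level? What does each level give for the two sides of the reaction? How large is each shift against the geometry's own level?

Unless something else is named, barriers are counted from the reactant at its lowest located minimum and given in electronic energy, in the gas phase, at B3LYP-D3(BJ)/def2-SVP.

I start with the geometry's own level. Here the calculation finds a barrier that comes to 26.3 kcal/mol in electronic energy above the reactant at its lowest located minimum at B3LYP-D3(BJ)/def2-SVP in the gas phase. For the two sides, I write down a reaction energy of 14.7 kcal/mol in electronic energy between the separate, relaxed molecules of the two sides at B3LYP-D3(BJ)/def2-SVP in the gas phase. These two numbers are my starting line.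

Next, I keep the basis set of the geometry's level and swap the functional. This single point yields a barrier that comes to 28.3 kcal/mol in electronic energy above the reactant at its lowest located minimum at PBE0-D3(BJ)/def2-SVP//B3LYP-D3(BJ)/def2-SVP in the gas phase. The two sides now stand at a reaction energy of 18.6 kcal/mol in electronic energy between the separate, relaxed molecules of the two sides at PBE0-D3(BJ)/def2-SVP//B3LYP-D3(BJ)/def2-SVP in the gas phase. I note the shift at once. Going from B3LYP-D3(BJ)/def2-SVP to PBE0-D3(BJ)/def2-SVP//B3LYP-D3(BJ)/def2-SVP, in electronic energy in the gas phase, raises the barrier, counted from the reactant at its lowest located minimum, by 2.0 kcal/mol.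

One level remains, and I swap the functional and the basis set in one move. On the same structures I get a barrier that comes to 31.8 kcal/mol in electronic energy above the reactant at its lowest located minimum at M06-2X/6-311+G(d,p)//B3LYP-D3(BJ)/def2-SVP in the gas phase. The two sides come out with a reaction energy of 11.6 kcal/mol in electronic energy between the separate, relaxed molecules of the two sides at M06-2X/6-311+G(d,p)//B3LYP-D3(BJ)/def2-SVP in the gas phase. Again I write down the shift. Going from B3LYP-D3(BJ)/def2-SVP to M06-2X/6-311+G(d,p)//B3LYP-D3(BJ)/def2-SVP, in electronic energy in the gas phase, raises the barrier, counted from the reactant at its lowest located minimum, by 5.5 kcal/mol.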